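`C=C[C:5]#[N+:3][O-:4].O=C1C=C(Cl)C(=O)[CH:9]=[CH:2]1`

Student: How do I follow this cycloaddition bond by bond, and where along the way is the top of the hill?

Start with the bonds themselves. C5-C2 forms and O4-C9 forms; these are the two new bonds. The whole reaction, with labels on the reacting atoms, is `C=C[C:5]#[N+:3][O-:4].O=C1C=C(Cl)C(=O)[CH:9]=[CH:2]1>>C=C[C:5]1=[N:3][O:4][C@H:9]2C(=O)C(Cl)=CC(=O)[C@@H:2]12`.

Now read the two molecules. In `C=C[C:5]#[N+:3][O-:4]` the carbon C5 carries a vinyl group and is triply bonded to N3, which has a formal positive charge; N3 is bonded to O4, which has a formal negative charge. In `O=C1C=C(Cl)C(=O)[CH:9]=[CH:2]1` there is a six-membered ring with two carbonyl groups and two ring double bonds. One of these double bonds bears a chlorine. The other joins C2 and C9, each of which carries a hydrogen, and it is this one that reacts. In the drawn structures C5-N3 drops to a double bond and C2-C9 drops to a single bond. The product `C=C[C:5]1=[N:3][O:4][C@H:9]2C(=O)C(Cl)=CC(=O)[C@@H:2]12` has a new five-membered ring fused to the six-membered one. At the saddle point the reacting atoms C5, N3, O4, C9 and C2 form a ring of five atoms.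

That leaves the questions the drawing cannot settle. Where on the path does the transition state lie? How high is it? Do the bonds change in one go or in separate episodes? How far has each new bond come at a given point?

Two conventions are needed to walk the path. On the numbers for bonding, the charges are IAO charges and the bond orders are of Wiberg's kind, in the IAO basis. On the energies, energies are given in electronic energy at B3LYP-D3(BJ)/def2-SVP in the gas phase, unless something else is named, and a barrier is counted from the complex of the two partners.

Begin at the reactant end and look at the two gaps that have to close, carbon to carbon and oxygen to carbon. In the calculation, at 3% of the stretch of the path in which the bonds change the electronic energy at B3LYP-D3(BJ)/def2-SVP in the gas phase is 6.7 kcal/mol above the complex of the two partners, with C5-C2 at 2.58 Å (bond order 0.06), O4-C9 at 2.56 Å (0.06).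

Next, the top. On its location, the transition state lies at 39% of the stretch of the path in which the bonds change, and judged by how far the bond changes have come, the transition state is early. The computed path has there a barrier of 13.8 kcal/mol in electronic energy above the complex of the two partners at B3LYP-D3(BJ)/def2-SVP in the gas phase. An energy evaluated on the same geometries with the second method yields a barrier of 16.3 kcal/mol in electronic energy above the complex of the two partners at ωB97M-V/def2-TZVP//B3LYP-D3(BJ)/def2-SVP in the gas phase.

As for the manner of the change, along the path the bonds change in one stage. For each new bond you can ask where it reaches its midpoint: C5-C2 is half changed at 49% of the stretch of the path in which the bonds change, and O4-C9 is half changed at 60% of that stretch.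

Finally, go past the top toward the product end and look again at the same two distances and their bond orders, and at where the energy stands relative to the starting complex. The optimised path shows that at 76% of the stretch of the path in which the bonds change the electronic energy at B3LYP-D3(BJ)/def2-SVP in the gas phase is 2.7 kcal/mol below the complex of the two partners, with C5-C2 at 1.68 Å (bond order 0.82), O4-C9 at 1.92 Å (0.61).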